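`C[C:1]#[N+:2][O-:8].FC(F)(F)/[N:5]=[CH:4]/c1ccccc1>>C[C:1]1=[N:2][O:8][C@H:4](c2ccccc2)[N:5]1C(F)(F)F`

`C=C[C:1]#[N+:2][O-:8].FC(F)(F)/[N:5]=[CH:4]/c1ccccc1>>C=C[C:1]1=[N:2][O:8][C@H:4](c2ccccc2)[N:5]1C(F)(F)F`

The pair shown is made of two reactions of a single class: each time, from left to right as drawn, a 1,3-dipolar cycloaddition of a nitrile oxide to an imine.

The single change between the two structures is the group on C1: the methyl member carries a methyl group there, the vinyl member a vinyl group. The left-hand side of each reaction holds two separate molecules. One is a nitrile oxide, `C[C:1]#[N+:2][O-:8]` in the methyl member and `C=C[C:1]#[N+:2][O-:8]` in the vinyl member, a chain of C1, N2 and O8 with a triple bond C1-N2, a formal positive charge on N2 and a formal negative charge on O8. The other, `FC(F)(F)/[N:5]=[CH:4]/c1ccccc1`, is the same imine in both members: N5 bears a trifluoromethyl group, C4 bears a phenyl ring and a hydrogen, and N5 and C4 are joined by a double bond. The right-hand side holds one molecule, `C[C:1]1=[N:2][O:8][C@H:4](c2ccccc2)[N:5]1C(F)(F)F` in the methyl member and `C=C[C:1]1=[N:2][O:8][C@H:4](c2ccccc2)[N:5]1C(F)(F)F` in the vinyl member, with a ring of five atoms running C1, N2, O8, C4, N5 and no formal charges. In both members the right-hand side has two bonds that the left-hand side lacks: C1-N5 and O8-C4, each a new bond. C1-N2 is a double bond there, and N5-C4 drops to a single bond. The changed group sits directly on C1, an atom whose bonds change, on each side: on the carbon end of the nitrile oxide at left, and on the ring carbon between N2 and N5 at right.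

The same structures, optimised at B3LYP-D3(BJ)/def2-SVP, are used for both kinds of energy, and the harmonic frequencies come from that level; what is compared throughout is the reaction energy at B3LYP-D3(BJ)/def2-SVP in the gas phase; both reaction energies are defined alike: the difference between the separate, relaxed molecules of the two sides, with the left-hand side subtracted; two reaction energies within 1.0 kcal/mol of each other are too close to call; otherwise the more negative one is named as the lower; each free energy is that of ideal gases at 1 atm and 298.15 K; where two molecules become one, the free motion of two is traded for vibration in one, and the entropy so lost puts the reaction energy in free energy above the electronic one. In electronic energy the reaction energy of the methyl member is -34.0 kcal/mol and that of the vinyl member -31.5 kcal/mol; the two differ by 2.5 kcal/mol, with the methyl member the lower. The reaction energies in free energy are -18.1 kcal/mol (the methyl member) and -14.8 kcal/mol (the vinyl member); the difference comes to 3.3 kcal/mol, and the lower value belongs to the methyl member. On paper, the vinyl member's reaction forwards and the methyl member's backwards add up to an exchange, whose energy is the vinyl member's reaction energy less the methyl member's. From electronic energy to free energy, +15.9 kcal/mol is the shift of the methyl member's reaction energy and +16.7 kcal/mol that of the vinyl member's; that takes the difference from +2.5 kcal/mol to +3.3 kcal/mol: a change of 0.8 kcal/mol. For 81 counted pairs from 67 reactions of the class, the median sizes are 17.3 kcal/mol for the shift of a reaction energy and 0.8 kcal/mol for the change of a difference; in eight pairs out of ten the change stays at 1.7 kcal/mol or less; 67 pairs can be ranked in electronic energy, and in free energy the ranking is unchanged in 58, reversed in none and lost, as too close, in 9; this pair was itself counted for the class. For a pair of the class that was not counted, take the difference as it stands in electronic energy and use that value in free energy: eight pairs out of ten stay within 1.7 kcal/mol; the ranking is kept in 58 of 67 ranked pairs; for a single reaction energy the median shift is 17.3 kcal/mol: at least twice a difference's 0.8 kcal/mol; agreement between the two settings is counted; the accuracy of the harmonic treatment is a separate matter. This pair: a change of 0.8 kcal/mol in the difference, within the 1.7 kcal/mol that covers eight pairs in ten; the methyl member stays the lower member, in electronic energy and in free energy.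

How often such an estimate holds was counted on some computed cases of the class; for further cases it may hold less often.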